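`C/[CH:9]=[N+:2](/C)[O-:6].FC[C:7]#[CH:3]>>C[C@@H:9]1[N:2](C)[O:6][C:7](CF)=[CH:3]1`

`C/[CH:9]=[N+:2](/C)[O-:6].c1cc(C[C:7]#[CH:3])co1>>C[C@H:9]1[N:2](C)[O:6][C:7](Cc2ccoc2)=[CH:3]1`

Each of the two reactions drawn here, read from left to right, is a 1,3-dipolar cycloaddition of a nitrone to an alkyne.

In both reactions the nitrone is one and the same molecule: C9, which carries a methyl group and a hydrogen, is double-bonded to N2; N2 carries a methyl group of its own and the formal positive charge; O6 is singly bonded to N2 and carries the formal negative charge. The alkyne has the same reacting part in both: a triple bond C3-C7, with a hydrogen on C3 and a methylene carbon on C7. Two bonds form, C9-C3 and O6-C7, and none of the drawn bonds breaks. C9-N2 drops to a single bond, and C3-C7 drops to a double bond. The one change lies on the methylene carbon: the fluoro member has a fluorine atom there, the 3-furyl member a 3-furyl group, which is a furan ring. Neither group stands on a reacting atom; the methylene carbon separates each from C7, an atom that gains a bond. Each product is a neutral five-membered ring of C9, N2, O6, C7 and C3, with its methyl groups still on C9 and N2.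

No lower barrier is named where the two lie within 1.0 kcal/mol; for either member a barrier is the height above the separated molecules; all barriers here are electronic energies in the gas phase; no structure is optimised anew for either level: the geometries are those of B3LYP-D3(BJ)/def2-SVP.

At B3LYP-D3(BJ)/def2-SVP one finds a barrier of 5.8 kcal/mol for the fluoro member and of 7.5 kcal/mol for the 3-furyl member; the fluoro member's is the lower by 1.7 kcal/mol.

At B3LYP-D3(BJ)/def2-TZVP the barrier is 10.7 kcal/mol for the fluoro member and 13.3 kcal/mol for the 3-furyl member; the gap is 2.6 kcal/mol, and the lower barrier is the fluoro member's.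

The change from B3LYP-D3(BJ)/def2-SVP to B3LYP-D3(BJ)/def2-TZVP moves the fluoro member's barrier by +4.9 kcal/mol and the 3-furyl member's by +5.8 kcal/mol; the gap, the 3-furyl member's barrier less the fluoro member's, goes from +1.7 kcal/mol to +2.6 kcal/mol: a move of 0.9 kcal/mol.

Among 266 counted pairs that 274 reactions of the class form, the sizes of the moves have these medians: 4.9 kcal/mol for a barrier, 0.4 kcal/mol for a gap; for eight of ten gaps the move is 0.8 kcal/mol or less; among the 183 pairs with a called gap at B3LYP-D3(BJ)/def2-SVP the order is the same at B3LYP-D3(BJ)/def2-TZVP for 165, the other way round for none and too close to call for 18; the count holds this pair too.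

As for a further pair of this class, take the gap at B3LYP-D3(BJ)/def2-SVP as the estimate of the gap at B3LYP-D3(BJ)/def2-TZVP, usually to within 0.8 kcal/mol; a barrier by itself moves by 4.9 kcal/mol in the median, at least twice as far as a gap (0.4 kcal/mol); none of these numbers says how accurate either level is.

This pair's gap moves by 0.9 kcal/mol, beyond the 0.8 kcal/mol that eight of ten keep; and the order stands: the lower barrier is the fluoro member's at B3LYP-D3(BJ)/def2-SVP and at B3LYP-D3(BJ)/def2-TZVP.

How often such an estimate holds was counted on some computed cases of the class; for further cases it may hold less often.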